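Where between reactant and product does the saddle point of this step lie? The step as drawn is `Fc1ccccc1[N+:3]([BH3-:9])=[CH2:8]>>Fc1ccccc1[N:3]([BH2:9])[CH3:8]`. As drawn, from left to right, this step is a hydride shift from boron to carbon in the Lewis adduct of a borane and an imine. The step starts from the Lewis adduct of the borane and the imine, and the B-N bond stays; the saddle point and the path are computed here for that adduct alone, in the gas phase.

The reactant has three groups on N3: the boron centre B9, the methylene carbon C8 and a benzene ring. Fluorine stands on the ring carbon next to the one that bears N3. N3 carries a formal positive charge and B9 a formal negative charge; the product as drawn has neither. H9 is one of three hydrogens on B9, and C8 starts with two hydrogens of its own. In the product, B9 keeps two hydrogens and C8 has three. Two bonds therefore have to change outright: H9-C8 forms and B9-H9 breaks. C8-N3 drops to a single bond. B9 and C8 are both bonded to N3, so H9 passes between two atoms that share a neighbour.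

How long are the two reacting bonds at the saddle point? The end points give the scale: the path begins with a B9-H9 distance of 1.22 Å at the reactant end of the path and finishes with an H9-C8 distance of 1.10 Å at the product end of the path. The optimised saddle point has lengths of 2.00 Å for H9-C8 and 1.26 Å for B9-H9 at the transition state. Which of these bonds carries the motion across the saddle point? The calculation finds a single imaginary frequency of 435i cm-1, and H9-C8 makes up 98% of the stretching of the two forming and breaking bonds in the imaginary mode.

How far has each bond come in electronic terms? Charges are IAO charges and bond orders are Wiberg bond orders in the IAO basis, at B3LYP-D3(BJ)/def2-SVP. The saddle point has an H9-C8 bond order of 0.09 at the transition state and a B9-H9 bond order of 0.81. Measured against the whole path, H9-C8 stands at 9% of its change in bond order, and B9-H9 stands at 17% of its change in bond order. On average the two forming and breaking bonds stand at 13% of their change in bond order, and this is an early transition state. The bonds at N3 stand at a C8-N3 bond order of 1.50 at the transition state and a B9-N3 bond order of 0.68. Does the path pass through any intermediate stage? Along the path the bonds change in one stage.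

What happens to the charges on the three atoms involved on the way to the saddle point? Boron has -0.35 e on B9 at the reactant end of the path, beside -0.27 e on B9 at the transition state. The migrating hydrogen has -0.04 e on H9 at the reactant end of the path, beside 0.01 e on H9 at the transition state. The receiving carbon has -0.06 e on C8 at the reactant end of the path, beside 0.02 e on C8 at the transition state.

That leaves the energy: how high is the saddle point, and where does the step end? Unless the sentence names something else, read every energy as free energy (harmonic, 1 atm) at ωB97M-V/def2-TZVP on geometries from B3LYP-D3(BJ)/def2-SVP in the gas phase and every barrier as measured from the reactant at its lowest located minimum. The climb from the adduct comes out as a barrier of 24.9 kcal/mol at ωB97M-V/def2-TZVP//B3LYP-D3(BJ)/def2-SVP in the gas phase, in free energy (harmonic, 1 atm), above the reactant at its lowest located minimum. The step closes with a reaction energy of -31.6 kcal/mol at ωB97M-V/def2-TZVP//B3LYP-D3(BJ)/def2-SVP in the gas phase, in free energy (harmonic, 1 atm), between the reactant and the product, each at its lowest located minimum.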